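Look at the groups on the reacting atoms of this step: `O=Cc1ccccc1[C:8]1=[CH:9][C:7](=[O:3])[C:1](=[O:5])[O:4]1>>O=Cc1ccccc1[C:8]([CH:9]=[C:7]=[O:3])=[O:4].[C-:1]#[O+:5]`. What sits on C1? A carbonyl oxygen, O5. C7 carries a carbonyl oxygen of its own, O3, and C1-C7 joins these two carbonyl groups. The step drawn here, read from left to right, is a loss of carbon monoxide from a furan-2,3-dione to an alpha-oxoketene.

Now read each molecule in turn. The molecule on the left, `O=Cc1ccccc1[C:8]1=[CH:9][C:7](=[O:3])[C:1](=[O:5])[O:4]1`, has a five-membered ring of four carbons and one oxygen, and that ring bears a benzene ring as a substituent. The benzene ring has a formyl group on the carbon next to the one that carries the five-membered ring. Where does the benzene ring attach? On C8, the ring carbon bonded to O4 and double-bonded to C9, and C9 bears one hydrogen.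

What do you find on the right? Two separate molecules. One is `[O:3]=[C:7]=[CH:9][C:8](=[O:4])c1ccccc1C=O`, where C8 is a ketone carbon between the benzene ring and C9, and where C9, C7 and O3 form the ketene unit, a chain with two cumulated double bonds. The other is carbon monoxide, `[C-:1]#[O+:5]`, made of C1 and O5, with a formal negative charge on C1 and a formal positive charge on O5.

Which bonds are gone? O4-C1 breaks and C1-C7 breaks, and C1 keeps O5 as its one partner. Which bonds are new? You find no pair of atoms joined on the right that is unjoined on the left. What happens to the bonds that remain? O4-C8 rises to a double bond, C9-C8 drops to a single bond, and C7-C9 rises to a double bond. C1-O5 rises to a triple bond.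

Electronic energies in the gas phase are used throughout; both levels are run on one set of geometries, from B3LYP-D3(BJ)/def2-SVP; a reaction energy is the difference between the separate, relaxed molecules of the two sides. The reaction energy of this step is 20.8 kcal/mol at B3LYP-D3(BJ)/def2-SVP, 13.7 kcal/mol at B3LYP-D3(BJ)/def2-TZVP: a shift of -7.1 kcal/mol. Within the class, over 350 counted steps, the median shift is -6.6 kcal/mol, with eight of ten between -7.7 kcal/mol and -6.1 kcal/mol; this step, one of those counted, lies inside that span. For a further step in this class, take 6.6 kcal/mol off the value at B3LYP-D3(BJ)/def2-SVP, and the result estimates that step's reaction energy at B3LYP-D3(BJ)/def2-TZVP, with a margin of 1.1 kcal/mol, that span's farthest reach from its median; what the margin covers is the shift's spread among the counted steps, not the error of either level. For this step the rule yields 20.8 kcal/mol less 6.6 kcal/mol, that is 14.2 kcal/mol; the calculation at B3LYP-D3(BJ)/def2-TZVP has 13.7 kcal/mol, a gap of 0.5 kcal/mol, inside the margin.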